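The molecule is drawn here: `O=C(Nc1c(cc(S(N)(=O)=O)cc1)Cl)C[S:2][c:4]1[n:10]([c:3](nn1)[CH3:8])-[c:7]1[c:9]2[n:6]c(ccc2cc(Cl)[cH:5]1)C`. Starting from the sulfonamide group, a benzene ring that also holds a chlorine leads through an amide and a methylene to S2 and on to the triazole ring. The ring atom N10 is bonded to C7 of a quinoline that carries a chlorine and a methyl group, and N10-C7 is the moving part. No bond forms or breaks: this is a turn about the bond between two aromatic rings, by way of the flat form. Of the four atoms beside the axis, C9 belongs to a fused ring, C5 bears a hydrogen, C3 bears a methyl group and C4 bears a sulfur substituent. Going through the plane brings C3 past C5 and C4 past C9. OrbMol v2 (a neural network potential) provided the structures and energies.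

The forecast began from the flanks of the moving bond. The forecaster judged the chlorine on the quinoline too remote to press on the triazole and treated N6, which carries no hydrogen, as the effective substituent at C9. Conjugation across an aryl-nitrogen bond seemed too weak to compete with these contacts, so the rings were placed almost perpendicular at the start, a little off square through the uneven flanks and perhaps a weak attraction between the side chain and the quinoline. In the flat form, the methyl on C3 was pictured pressing on the hydrogen of C5, a moderate contact eased by the wide exterior angles of the triazole ring. The sulfur on C4 against N6 was taken as the harder contact, with lone pairs facing each other, although the sulfide could turn its methylene away and the rings could splay in plane. With little conjugation gained on leaving the perpendicular arrangement, the forecaster settled on a substantial barrier that still fell short of locking the axis.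

The calculation followed the turn from one minimum to the next. The angle between the two ring planes moves from about 80° through 5° at the transition state to about 70°. The guess for the twist at the start, 78°, lay about 2° too narrow. The potential stands in for ωB97M-V with def2-TZVPD. At the transition state the torsion C3-N10-C7-C9 comes to -179°. Barriers count from the starting minimum, in gas-phase electronic energy. The turn passes through a saddle point 23.2 kcal/mol above the start, with 20.2 kcal/mol for the reverse step. One initial conformer stands behind the barrier. The step ends 3.0 kcal/mol above its start. At the saddle point, where C3 meets C5, H8···H5 is down to 1.88 Å. At the saddle point, where C4 meets C9, S2···N6 is down to 2.59 Å. The angle C4-N10-C7 reads 134° in the transition structure, against 126° at the start and 127° at the end. At the start N10-C7 is 1.42 Å, at the transition state 1.44 Å, at the end 1.42 Å. A second flat form, C3 beside C9, was left out. For the barrier the guess stood at 15.0 kcal/mol, 8.2 kcal/mol too low.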